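Let us start with what is drawn on the board. The first partner is `Cl[C:5](=[CH2:9])[CH:1]=[O:6]`: C5 carries the chlorine, it is double-bonded to the methylene C9, and it is joined to the aldehyde carbon C1, whose oxygen is O6. The second partner is `CO[C:4](OC)=[CH2:7]`: C4 carries both methoxy groups and is double-bonded to the bare methylene C7. The product is `CO[C:4]1(OC)[CH2:9][C:5](Cl)=[CH:1][O:6][CH2:7]1`, a six-membered ring with one oxygen in it.

Reading the two sides against each other, two bonds form. C9-C4 is a new bond, and O6-C7 is a new bond. C5-C1 rises to a double bond. C9-C5 drops to a single bond, C1-O6 drops to a single bond, and C4-C7 drops to a single bond.

What would one expect from the structures alone? The forecaster reasoned that the chloro aldehyde is the poorer partner in electrons and the acetal the richer one. It reasoned that the nucleophilic end of the acetal is C7 and the electrophilic end of the other partner is C9, so that the pairing drawn here would be the mismatched one. The forecaster concluded that the mismatch should cost polar stabilisation, so the climb should be raised for an addition of this kind. It expected C9-C4 to change before O6-C7, because C9 was thought to be the most electrophilic site and C4 was thought to carry the developing positive character. The saddle point should sit near the middle of the path, and the path should run in a single stage with no intermediate.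

Now we walk the path, and we need our conventions: what follows is electronic energy at B3LYP-D3(BJ)/def2-SVP in the gas phase wherever nothing else is named, with each barrier counted from the complex of the two partners. Also, bond orders are Wiberg bond orders in the IAO basis.

We look at the two forming contacts near the reactant end of the stretch: at 2% of the stretch of the path in which the bonds change the electronic energy at B3LYP-D3(BJ)/def2-SVP in the gas phase is 16.4 kcal/mol above the complex of the two partners, with C9-C4 at 2.58 Å (bond order 0.05), O6-C7 at 2.39 Å (0.06).

Next we ask where the top is. In the calculation, the transition state lies at 49% of the stretch of the path in which the bonds change. As for that location, the blind forecast that the transition state would be central holds: judged by how far the bond changes have come, the transition state is central.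

How high is the top? The path's own summit corresponds to a barrier of 35.4 kcal/mol in electronic energy above the complex of the two partners at B3LYP-D3(BJ)/def2-SVP in the gas phase. A single point on the same geometry yields a barrier of 41.4 kcal/mol in electronic energy above the complex of the two partners at ωB97M-V/def2-TZVP//B3LYP-D3(BJ)/def2-SVP in the gas phase. On the height, the blind forecast of 19.0 kcal/mol for the barrier in electronic energy above the complex of the two partners at B3LYP-D3(BJ)/def2-SVP in the gas phase was 16.4 kcal/mol too low.

Past the top, we look at the same two contacts again on the product side: at 73% of the stretch of the path in which the bonds change the electronic energy at B3LYP-D3(BJ)/def2-SVP in the gas phase is 23.3 kcal/mol above the complex of the two partners, with C9-C4 at 1.82 Å (bond order 0.76), O6-C7 at 1.82 Å (0.73).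

What is the shape of the whole profile? The blind forecast that the path would run in one stage holds: the path runs in one stage.

That leaves the sequence of the two new bonds. For one of them, C9-C4 reaches half of its change at 52% of the stretch of the path in which the bonds change. For the other, O6-C7 reaches half of its change at 53% of that stretch. Turning to the sequence itself: the blind forecast that C9-C4 would change before O6-C7 along the path stays open: the calculation does not settle it.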